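`CC[N:6]=[N+:3]=[N-:9].CC(=O)OCC[C:4]#[CH:8]>>CC[n:6]1[n:3][n:9][cH:8][c:4]1CCOC(C)=O`

`CC[N:6]=[N+:3]=[N-:9].CCOC(=O)C[C:4]#[CH:8]>>CCOC(=O)C[c:4]1[n:6](CC)[n:3][n:9][cH:8]1`

The two reactions drawn here belong to one class: read from left to right, each is a 1,3-dipolar cycloaddition of an azide to an alkyne.

The azide is the same in both reactions: ethyl azide, a chain of three nitrogens with the ethyl group on N6, N3 in the middle and N9 at the free end. The alkyne end is the same too: a terminal triple bond between C4 and C8, with a hydrogen on C8 and a methylene on C4. In both the acetoxymethyl member and the ethoxycarbonyl member, two new bonds form, N6-C4 and N9-C8, and these close the ring. No bond is lost as drawn: N3 stays joined to N6 and N9, and C4 stays joined to C8. The one change lies in the group on that methylene. The acetoxymethyl member carries an acetoxymethyl group there: a second methylene whose oxygen bears the acetyl group. The ethoxycarbonyl member carries an ethoxycarbonyl group there: a carbonyl carbon bonded to the methylene and to an ethoxy oxygen. Either group stands further off from the reacting atoms, with the methylene between it and C4. Each product is a triazole, a five-membered ring of three nitrogens and two carbons. The ethyl group stays on N6, the side chain stays on C4 beside it, and C8 keeps its hydrogen.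

Either member's barrier starts from the separated molecules; the geometries come from the gas phase for both media; which barrier is the lower is said only for gaps over 1.0 kcal/mol; the barriers are given in electronic energy, all of them at B3LYP-D3(BJ)/def2-SVP.

In the gas phase one finds a barrier of 12.0 kcal/mol for the acetoxymethyl member and of 10.3 kcal/mol for the ethoxycarbonyl member; the gap is 1.7 kcal/mol, and the lower barrier is the ethoxycarbonyl member's.

The barriers in a conductor-like polarizable continuum model of acetonitrile are 14.0 kcal/mol for the acetoxymethyl member and 13.9 kcal/mol for the ethoxycarbonyl member; with 0.1 kcal/mol between the two, the barriers are too close to call.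

The change from the gas phase to the conductor-like model of acetonitrile moves the acetoxymethyl member's barrier by +2.0 kcal/mol and the ethoxycarbonyl member's by +3.6 kcal/mol; taken as the ethoxycarbonyl member's barrier less the acetoxymethyl member's, the gap is -1.7 kcal/mol in the gas phase and -0.1 kcal/mol in the conductor-like model of acetonitrile, a move of 1.6 kcal/mol.

For the 420 pairs counted in this class, which 327 reactions make up, the same change of medium moves a barrier by 2.0 kcal/mol in the median and a pair's gap by 0.3 kcal/mol, sizes without sign; eight of ten gaps move by 0.8 kcal/mol or less; the order that is called in the gas phase, in 226 pairs, stands in the conductor-like model of acetonitrile in 185, is turned round in none and is too close to call in 41; this pair is among those counted.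

If a further pair of this class is in question, what the gap is in the gas phase serves as the estimate in the conductor-like model of acetonitrile, and eight of ten stay within 0.8 kcal/mol of that; a barrier by itself moves by 2.0 kcal/mol in the median, at least twice as far as a gap (0.3 kcal/mol); how true the continuum model is lies outside these numbers.

This pair's gap moves by 1.6 kcal/mol, beyond the allowance of 0.8 kcal/mol; the pair's order, called in the gas phase, comes too close to call in the conductor-like model of acetonitrile.

How often such an estimate holds was counted on some computed cases of the class; for further cases it may hold less often.

On the same geometries the more reliable ωB97M-V/def2-TZVP gives gas-phase barriers of 19.1 kcal/mol for the acetoxymethyl member and 17.0 kcal/mol for the ethoxycarbonyl member.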